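Notes to self, one step: `C=[CH:6][CH:1]=O.C/[CH:8]=[CH:4]\O>>C=[CH:6][C@@H:8](C)[C@@H:4](O)[CH:1]=O`.

Groups as drawn. In `C=[CH:6][CH:1]=O`, C1 carries the aldehyde oxygen and is bonded to C6, the inner carbon of the vinyl group. In `C/[CH:8]=[CH:4]\O`, C4 carries the hydroxyl group, C8 carries the methyl group, and the double bond joins C8 and C4. In the drawn product `C=[CH:6][C@@H:8](C)[C@@H:4](O)[CH:1]=O`, C8 carries the vinyl group and the methyl group, while C4 carries the hydroxyl group and C1, and C1 keeps the aldehyde oxygen.

Bond bookkeeping: C4-C1 and C8-C6 form, C1-C6 breaks, and C4-C8 drops to a single bond. At the transition state the reacting atoms form a ring of four atoms: C1, C4, C8 and C6.

Now the forecaster's line, from the structures alone. The forecaster argued from the hydroxyl group on C4. One would expect that group to push electron density into the double bond between C8 and C4, but the forecaster mistook C4 for the nucleophilic carbon, which in this enol is C8, and so took the attack of C4 on C1 to be the natural lead event. On that premise, the carbonyl on C1 should accept that attack readily. The forecaster reasoned that C1 would release C6 only once the new bond at C1 had substantially developed. The vinyl fragment would then close onto C8. So C4-C1 was expected to change earlier than C1-C6. The forecaster pictured two distinct stages: bond formation at C1, then the vinyl migration. The transition state was expected to sit roughly midway. The forecaster concluded that the barrier would have to pay for breaking a strong carbon-carbon sigma bond in a neutral species.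

Time to walk the path from the reactant end. What follows is electronic energy at B3LYP-D3(BJ)/def2-SVP in the gas phase wherever nothing else is named, with each barrier counted from the complex of the two partners. By bond order is meant the Wiberg bond order in the IAO basis.

Start with C4-C1, C8-C6 and C1-C6 in the calculation: at 25% of the stretch of the path in which the bonds change the electronic energy at B3LYP-D3(BJ)/def2-SVP in the gas phase is 42.5 kcal/mol above the complex of the two partners, with C4-C1 at 2.04 Å (bond order 0.21), C8-C6 at 2.31 Å (0.07), C1-C6 at 1.50 Å (0.98).

Where does the transition state lie? The transition state comes at 53% of the stretch of the path in which the bonds change.

How high does it stand? There the calculation has a barrier in electronic energy above the complex of the two partners at ωB97M-V/def2-TZVP//B3LYP-D3(BJ)/def2-SVP in the gas phase that comes to 74.5 kcal/mol. The same saddle point carries a barrier in electronic energy above the complex of the two partners at B3LYP-D3(BJ)/def2-SVP in the gas phase that comes to 73.4 kcal/mol. The blind forecast of 44.0 kcal/mol for the barrier in electronic energy above the complex of the two partners at B3LYP-D3(BJ)/def2-SVP in the gas phase was 29.4 kcal/mol too low.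

Now the position of the saddle point: the blind forecast that the transition state would be central holds: the three forming and breaking bonds have made 49% of their change in bond order at the transition state, on average: by that measure (under 40% early, over 60% late) it is central; where it lies on the way, in per cent of the stretch, is another measure. At the transition state, C4-C1 is further along than C8-C6, and C4-C1 is further along than C1-C6 at the transition state.

Do the bonds change together or one after the other? Along the path C4-C1 changes before C8-C6. The blind forecast that C4-C1 would change before C1-C6 along the path holds: along the path C4-C1 changes before C1-C6. C4-C1 reaches half of its change at 41% of the stretch of the path in which the bonds change, C8-C6 reaches half of its change at 59% of that stretch, and C1-C6 reaches half of its change at 63% of that stretch. Regarding the profile's shape, the blind forecast that the path would run in two stages does not hold: the path runs in one stage.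

Then C8-C6 and C1-C6 are the bonds to watch: at 74% of the stretch of the path in which the bonds change the electronic energy at B3LYP-D3(BJ)/def2-SVP in the gas phase is 53.2 kcal/mol above the complex of the two partners, with C4-C1 at 1.54 Å (bond order 0.92), C8-C6 at 1.86 Å (0.76), C1-C6 at 1.90 Å (0.34). At 74% of that stretch the path is not yet at its end: the energy there lies 59.3 kcal/mol above the minimum at the product end of the path. The calculation gives a reaction energy in electronic energy between the minima at the two ends of the path at B3LYP-D3(BJ)/def2-SVP in the gas phase that comes to -6.1 kcal/mol.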